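What exactly changes between methyl diazoacetate and this alkene in this step, and how high is its barrier?

Start with the groups on the reacting atoms, as the drawing gives them: `COC(=O)[CH:1]=[N+:5]=[N-:8].CC[C:4](C)=[CH2:3]>>CC[C@:4]1(C)[C@H:1](C(=O)OC)[N:5]=[N:8][CH2:3]1`. As drawn, from left to right, this step is a 1,3-dipolar cycloaddition of a diazo compound to an alkene.

Take the diazo compound. Its carbon C1 carries one hydrogen and a methyl ester group, attached through the carbonyl carbon of the ester. C1 is double-bonded to N5, which bears the formal positive charge, and N5 is double-bonded to the terminal N8, which bears the formal negative charge. C1, N5 and N8 stand in a row, with C1 and N8 as its two ends.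

Now the alkene. Its double bond joins C3 and C4. C3 is a methylene end with two hydrogens and no other group. C4 carries a methyl group and an ethyl group, and no hydrogen.

The labels show which ends meet. C1-C4 forms as a new carbon-carbon bond, and N8-C3 forms as a new carbon-nitrogen bond. C1-N5 drops to a single bond, and C4-C3 drops to a single bond. Between N5 and N8 the drawing has a double bond on both sides of the arrow.

The two new bonds close a ring of five atoms. In it, C1 bears its hydrogen and ester group, C4 bears its methyl and ethyl groups, and both are drawn as stereocentres. N5 and N8 now bear no formal charge.

On geometries from B3LYP-D3(BJ)/def2-SVP throughout: electronic energies in the gas phase, with barriers from the separated molecules. At B3LYP/def2-SVP this step's barrier is 26.2 kcal/mol, at B3LYP-D3(BJ)/def2-SVP 16.8 kcal/mol: a move by -9.4 kcal/mol. Among the 633 steps of its class computed alike the median move is -8.4 kcal/mol; between -10.2 kcal/mol and -6.8 kcal/mol lie eight of ten: this step lies inside that span. For a next step of this class computed alike: add the class's median to the barrier at B3LYP/def2-SVP and allow for 1.8 kcal/mol: so near the sum came to the barrier at B3LYP-D3(BJ)/def2-SVP in eight of ten or more of these steps. Tried on this step: 17.8 kcal/mol expected, 16.8 kcal/mol found at B3LYP-D3(BJ)/def2-SVP: off by 1.0 kcal/mol, inside the allowance.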